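`[CH2:6]=[O+:1][O-:7].C1CC1[CH:9]=[CH2:8]>>C1CC1[C@H:9]1[O:7][O:1][CH2:6][CH2:8]1`

`[CH2:6]=[O+:1][O-:7].Brc1ccc([CH:9]=[CH2:8])cc1>>Brc1ccc([C@H:9]2[O:7][O:1][CH2:6][CH2:8]2)cc1`

The two reactions shown share their class: either one, taken from left to right as drawn, is a 1,3-dipolar cycloaddition of a carbonyl oxide to an alkene.

One change separates the two: the group on C9 is a three-membered carbocycle in the cyclopropyl member and a six-membered aromatic carbocycle bearing bromine in the 4-bromophenyl member. Left-hand side, both reactions: two separate molecules. One is the carbonyl oxide, a chain of three atoms, C6, O1 and O7, with a double bond between C6 and O1, a formal positive charge on O1 and a formal negative charge on O7. The other is the alkene, with a double bond between C8 and C9; C8 is a terminal methylene carbon. Right-hand side, both reactions: one molecule with a five-membered ring, running O1, O7, C9, C8, C6 and back to O1. Two bonds form, C6-C8 and O7-C9. C6-O1 drops to a single bond, and so does C8-C9. The formal charges are gone. Note for later: on both sides the changed group sits directly on C9, which is one of the atoms whose bonds change. In the 4-bromophenyl member, the bromine is on the ring carbon opposite the one attached to C9.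

The four reaction energies are electronic energies, computed at B3LYP-D3(BJ)/def2-SVP; a reaction energy is, for both members, the difference between the separate, relaxed molecules of the two sides, left-hand side subtracted from right-hand side; the same structures, those optimised in the gas phase, are used in both media; which member has the lower, that is the more negative, reaction energy is said only for differences above 1.0 kcal/mol.

In the gas phase, -69.2 kcal/mol is computed as the reaction energy of the cyclopropyl member, -65.7 kcal/mol as that of the 4-bromophenyl member; the difference comes to 3.5 kcal/mol, and the lower value belongs to the cyclopropyl member.

For the reaction energy in a conductor-like polarizable continuum model of toluene the calculation returns -66.5 kcal/mol for the cyclopropyl member and -63.4 kcal/mol for the 4-bromophenyl member; the cyclopropyl member's reaction energy is the lower of the two, by 3.1 kcal/mol.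

Subtracting the cyclopropyl member's reaction energy from the 4-bromophenyl member's gives the energy of a formal exchange: the 4-bromophenyl member's reaction forwards, the cyclopropyl member's backwards.

The cyclopropyl member's reaction energy shifts by +2.7 kcal/mol between the gas phase and the conductor-like model of toluene; the 4-bromophenyl member's shifts by +2.3 kcal/mol; the difference between the two changes by 0.4 kcal/mol, from +3.5 kcal/mol to +3.1 kcal/mol.

For this class the count runs over 196 pairs, which draw on 175 reactions: the median shift of a reaction energy is 2.3 kcal/mol in size, the median change of a difference 0.3 kcal/mol; eight in ten differences change by 0.6 kcal/mol or less; for the 136 pairs that can be ranked in the gas phase, the ranking in the conductor-like model of toluene is the same in 130, reversed in none and too close to call in 6; this pair was itself counted.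

If a further pair from the class is to be judged, the difference in the gas phase serves as the estimate in the conductor-like model of toluene, to within 0.6 kcal/mol eight times out of ten; in 130 of the 136 ranked pairs the lower member stays the same; the 0.3 kcal/mol of a difference compares with 2.3 kcal/mol for a reaction energy on its own: at least double; the counts compare one setting with the other and give no verdict on the continuum model.

This pair: a change of 0.4 kcal/mol in the difference, within the 0.6 kcal/mol that covers eight pairs in ten; the ranking is the same both times: the cyclopropyl member lies lower in the gas phase and in the conductor-like model of toluene.

How often such an estimate holds was counted on some computed cases of the class; for further cases it may hold less often.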